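Bonds to make and break in `C[C:9](C)=[C:7]=O.COC[C:4]#[C:2]C>>COC[C:4]1=[C:2](C)[C:7](=O)[C:9]1(C)C`: two bonds form, C9-C4 and C7-C2, and none breaks outright. C9-C7 drops to a single bond, and C2-C4 is drawn triple on the left and double on the right.

The step drawn here, read from left to right, is a [2+2] cycloaddition of a ketene with an alkyne to a cyclobutenone.

Now the two molecules, as drawn. `C[C:9](C)=[C:7]=O` is dimethylketene: a chain of C9, C7 and oxygen, linked by two double bonds. C9 carries two methyl groups and no hydrogen. C7 carries nothing beyond C9 and the oxygen, so it has no substituent of its own.

`C[C:2]#[C:4]COC` is an internal alkyne, with C2 and C4 as its two triple-bonded carbons. C2 carries a methyl group. C4 carries a methoxymethyl group: a methylene, then an ether oxygen, then a methyl. Neither alkyne carbon has a hydrogen, and the two carry different groups, so the labels matter here. C9, with its two methyl groups, bonds to C4, the carbon with the methoxymethyl group. C7, the carbon with the oxygen, bonds to C2, the carbon with the methyl group.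

Neither reactant has a formal charge, and neither does the product. The methyl groups, the methoxymethyl group and the carbon-oxygen double bond on C7 appear unchanged on the right. Every atom of the two reactants stays in the product, and the drawing shows one molecule made from two.

What is new in `COC[C:4]1=[C:2](C)[C:7](=O)[C:9]1(C)C` is an all-carbon four-membered ring of C9, C4, C2 and C7: C7 is now a ring ketone carbon, C9 a quaternary ring carbon, and C2 and C4 the two ends of the ring double bond.

In this class two molecules meet at the saddle point; level, geometries and harmonic frequencies: B3LYP-D3(BJ)/def2-SVP; ideal gases, 298.15 K, 1 atm each; barriers count from the separated molecules. The Gibbs free energy of activation is the electronic barrier plus the changes in zero-point energy and thermal enthalpy, plus the entropy term, which is minus the temperature times the change in entropy. The barrier goes from 16.5 kcal/mol in electronic energy to 31.0 kcal/mol in free energy: by +14.5 kcal/mol. By itself the entropy term is +14.7 kcal/mol: two molecules that moved freely are one unit at the saddle point, and that motion is now vibration. In the 70 reactions counted for this class the median correction is +11.9 kcal/mol, four in five from +10.2 kcal/mol to +13.6 kcal/mol; here it lies over that range. Adding 11.9 kcal/mol to the electronic barrier of each of these reactions gave the one in free energy to within 1.7 kcal/mol in at least four cases in five: the margin to keep. 16.5 kcal/mol plus 11.9 kcal/mol makes 28.4 kcal/mol; computed: 31.0 kcal/mol; the gap, 2.6 kcal/mol, lies outside the margin.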